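Which bonds change in the step `Fc1cccc([C@@H:1]2[CH:7]=[CH:4][CH2:5]2)c1>>Fc1cccc(/[CH:1]=[CH:7]/[CH:4]=[CH2:5])c1`, how high is its barrier, and what is to be allowed for on a next step of its class?

C1 is the one ring carbon with a substituent: it bears a phenyl ring with fluorine meta to the point of attachment, and one hydrogen. C1 is a stereocentre as drawn. Next to it in the ring stand C5, a methylene carbon with two hydrogens, and C7, which carries one hydrogen. C4, the remaining ring carbon, also carries one hydrogen. The fluorine stands on the aryl ring and on none of the four labelled carbons.

As drawn, from left to right, this step is an electrocyclic ring opening of a cyclobutene.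

The reactant's four-membered ring runs through C1, C7, C4 and C5, and it holds one double bond, C7-C4, and three single bonds. It is one neutral molecule with no partner, and the product is an isomer of it, also drawn with no formal charge. C1-C5 breaks, and this is the one bond in the step that is lost outright. C1-C7 rises to a double bond, C4-C5 rises to a double bond, and C7-C4 drops to a single bond. The aryl ring takes part in none of these changes: its bond to C1 and its fluorine stand as they did.

What is new in the product is an open chain of the same four carbons with two double bonds. C1 now bears the aryl ring and one hydrogen and is a stereocentre no longer, the aryl ring and C4 stand trans across C1-C7, and C5 is a terminal methylene.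

On geometries from B3LYP-D3(BJ)/def2-SVP throughout: electronic energies in the gas phase, with barriers from the reactant at its lowest located minimum.

The barrier of this step: 27.6 kcal/mol at B3LYP-D3(BJ)/def2-SVP; 25.5 kcal/mol at B3LYP-D3(BJ)/def2-TZVP; the move, -2.1 kcal/mol.

In its class, 208 steps computed alike, the same change comes to -2.1 kcal/mol in the median and to between -2.4 kcal/mol and -1.6 kcal/mol in eight of ten: this step lies inside that span.

Add the class's median to a barrier at B3LYP-D3(BJ)/def2-SVP: in eight of ten or more of these steps the sum lay within 0.5 kcal/mol of the barrier at B3LYP-D3(BJ)/def2-TZVP; on a next step of the class allow for as much.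

For this step the sum is 25.5 kcal/mol and the barrier at B3LYP-D3(BJ)/def2-TZVP 25.5 kcal/mol: 0.0 kcal/mol apart, within the allowance.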